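Swap the group on a terminal alkyne that meets a ketene: what moves along with the barrier?

The ketene `O=C=C(Cl)Cl` stays in every member, and the tert-butyl case shows the reaction as drawn: `O=[C:1]=[C:8](Cl)Cl.CC(C)(C)[C:3]#[CH:4]>>CC(C)(C)[C:3]1=[CH:4][C:8](Cl)(Cl)[C:1]1=O`. Read the drawing from left to right. C8 carries the two chlorines, and C1 carries the oxygen. C3 and C4 are the alkyne carbons, and C4 keeps its hydrogen. Two bonds form, C8-C4 and C1-C3, and no bond breaks as drawn. C8-C1 drops to a single bond, and the triple bond C3-C4 ends up as a double bond in the ring. The product `CC(C)(C)C1=CC(Cl)(Cl)C1=O` is a four-membered carbon ring holding a ketone.

One place changes from member to member: the group on C3, bonded straight to an atom that takes a new bond. The eight alkynes are `[CH:4]#[C:3]C(C)(C)C` (tert-butyl), `[CH:4]#[C:3]Cl` (chloro), `[CH:4]#[C:3]C1OCCO1` (1,3-dioxolan-2-yl), `[CH:4]#[C:3]COC` (methoxymethyl), `[CH:4]#[C:3]c1ccoc1` (3-furyl), `[CH:4]#[C:3]C(F)(F)F` (trifluoromethyl), `[CH:4]#[C:3]CC#N` (cyanomethyl) and `[CH:4]#[C:3]C(C)C` (isopropyl). Now sort them by what touches C3. The tert-butyl and isopropyl groups are branched alkyl groups, with a carbon on C3 that carries only carbon and hydrogen. The methoxymethyl and cyanomethyl groups put a methylene on C3, with an oxygen or a cyano group one atom out. The 1,3-dioxolan-2-yl and trifluoromethyl groups put on C3 a carbon that holds two oxygens or three fluorines. The 3-furyl group brings a carbon of a five-membered ring with oxygen in it. The chloro member puts a chlorine straight on C3, and it alone has no carbon there.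

How high is the climb for each alkyne? A word on the energies comes ahead of the answer: what follows is electronic energy at ωB97M-V/def2-TZVP on geometries from B3LYP-D3(BJ)/def2-SVP in the gas phase, with each barrier counted from the complex of the two partners, wherever nothing else is named. In rising order of the barrier in electronic energy above the complex of the two partners at ωB97M-V/def2-TZVP//B3LYP-D3(BJ)/def2-SVP in the gas phase: the isopropyl member, 21.1 kcal/mol, and the tert-butyl member, 21.3 kcal/mol, about the same; the methoxymethyl member, 22.4 kcal/mol, and the 1,3-dioxolan-2-yl member, 23.0 kcal/mol, about the same; the cyanomethyl member, 24.3 kcal/mol, and the 3-furyl member, 24.7 kcal/mol, about the same; the chloro member, 26.1 kcal/mol, and the trifluoromethyl member, 26.1 kcal/mol, about the same.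

Where on the path does the transition state sit? By bond order is meant the Wiberg bond order in the IAO basis, at B3LYP-D3(BJ)/def2-SVP. The transition state is early in all eight members.

Do the two new bonds keep pace? At the transition state of the tert-butyl member, C8-C4 is less advanced than C1-C3. In the bond orders, C1-C3 stands at 58% of its change in bond order at the transition state of the tert-butyl member, and C8-C4 stands at 15% of its change in bond order. Turn to the chlorine on C3: C1-C3 stands at 45% of its change in bond order at the transition state of the chloro member, and C8-C4 stands at 12% of its change in bond order. Two further groups give an overall view: on average the two forming bonds stand at 37% of their change in bond order at the transition state of the isopropyl member, and on average the two forming bonds stand at 29% of their change in bond order at the transition state of the trifluoromethyl member. How evenly do the bonds change? The calculation assigns a synchronicity of 0.39 at the transition state of the 1,3-dioxolan-2-yl member, and beside it stands a synchronicity of 0.44 at the transition state of the trifluoromethyl member.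

Now the distances between the atoms that are bonding, starting with the carbon that carries the chlorines and the alkyne carbon that carries the hydrogen. In rising order of the length of C8-C4 at the transition state: the 3-furyl member, 2.73 Å, and the isopropyl member, 2.75 Å, and the tert-butyl member, 2.75 Å, about the same; the methoxymethyl member, 2.81 Å, and the cyanomethyl member, 2.82 Å, and the chloro member, 2.84 Å, about the same; the 1,3-dioxolan-2-yl member, 2.92 Å, and the trifluoromethyl member, 2.93 Å, about the same. Does this distance go along with the barrier?

Among the eight members, in fourteen of the eighteen pairs that differ in both, the lower barrier in electronic energy above the complex of the two partners at ωB97M-V/def2-TZVP//B3LYP-D3(BJ)/def2-SVP in the gas phase goes with the shorter C8-C4 distance at the transition state, in the other four with the longer; in six further pairs the barrier differs though that distance does not.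

Now the other new bond, C1-C3. The two branched alkyl groups come with C1-C3 measuring 1.70 Å at the transition state of the isopropyl member and C1-C3 measuring 1.70 Å at the transition state of the tert-butyl member. The furan ring and the methylene with the methoxy group come with C1-C3 measuring 1.73 Å at the transition state of the 3-furyl member and C1-C3 measuring 1.74 Å at the transition state of the methoxymethyl member. The methylene with the cyano group and the dioxolane ring come with C1-C3 measuring 1.78 Å at the transition state of the cyanomethyl member and C1-C3 measuring 1.78 Å at the transition state of the 1,3-dioxolan-2-yl member. The two groups with halogen in them come with C1-C3 measuring 1.83 Å at the transition state of the chloro member and C1-C3 measuring 1.83 Å at the transition state of the trifluoromethyl member. Does the C1-C3 distance go along with the barrier?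

Among the eight members, in nineteen of the twenty pairs that differ in both, the lower barrier in electronic energy above the complex of the two partners at ωB97M-V/def2-TZVP//B3LYP-D3(BJ)/def2-SVP in the gas phase goes with the shorter C1-C3 distance at the transition state, in the other one with the longer; in four further pairs the barrier differs though that distance does not.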